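On the ylide `C/[N+:4]([CH2-:7])=[CH:6]\[C:9](C)=O` an acetyl group sits on C6, a methyl group sits on N4, and C7 is a bare methylene end; on the alkene `C/[CH:5]=[CH:3]\CC#N` a methyl group sits on C5 and a cyanomethyl group on C3. As drawn, N4 carries the positive charge and C7 the negative one, and a double bond joins N4 to C6. Two bonds form, C6-C3 and C7-C5, and the double bonds C3-C5 and N4-C6 drop to single bonds. C6 thus bonds to the alkene carbon with the cyanomethyl group, and C7 to the alkene carbon with the methyl group. The whole change is `C/[N+:4]([CH2-:7])=[CH:6]\[C:9](C)=O.C/[CH:5]=[CH:3]\CC#N>>C[N:4]1[CH2:7][C@H:5](C)[C@H:3](CC#N)[C@@H:6]1[C:9](C)=O`, and the product `C[C:9](=O)[C@H:6]1[C@@H:3](CC#N)[C@@H:5](C)[CH2:7][N:4]1C` is a five-membered ring of N4, C7, C5, C3 and C6. Three further members keep the alkene, the methyl group on N4 and the methylene end C7, and they change only the group on C6: vinyl in `C=C/[CH:6]=[N+:4](/[CH2-:7])C`, ethyl in `[CH2-:7]/[N+:4](C)=[CH:6]/CC` and methyl in `[CH2-:7]/[N+:4](C)=[CH:6]/C`. The group that varies stands directly on a reacting atom, at the end of the ylide opposite C7. As drawn, the members fall into two pairs. In the acetyl and vinyl members the atom bonded to C6 carries a double bond of its own, to oxygen in one and to carbon in the other. In the ethyl and methyl members the group on C6 is saturated, and the two differ by one carbon.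

From these structures the forecaster judged the alkene electronically ordinary. It reasoned that the cyano group would do little to lower the empty orbital of the alkene. The forecaster expected the filled orbital of the ylide to meet that empty orbital, and it reasoned that any group lowering the filled orbital would make the cycloaddition harder. Methyl was thought to leave the ylide most reactive, so its barrier should be the lowest. Ethyl should be electronically the same, but its extra carbon should sit close to the alkene substituents and raise the barrier a little. The forecaster reasoned that vinyl would spread charge away from C6 and lower the filled orbital, so vinyl should come next. The forecaster judged acetyl the strongest acceptor, and it expected the highest barrier from that group.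

The setting, unless another is named: electronic energy, ωB97M-V/def2-TZVP//B3LYP-D3(BJ)/def2-SVP, the gas phase, with a barrier measured from the separated molecules. The blind forecast that the barriers would rise in the order the methyl member, the ethyl member, the vinyl member and the acetyl member holds as far as the calculation tells them apart: in rising order of the barrier in electronic energy above the separated molecules at ωB97M-V/def2-TZVP//B3LYP-D3(BJ)/def2-SVP in the gas phase: the ethyl member, -3.9 kcal/mol, and the methyl member, -3.6 kcal/mol, about the same; the vinyl member, -1.5 kcal/mol; the acetyl member, 4.0 kcal/mol. Between them lies a range of 7.9 kcal/mol between the lowest and the highest value of the barrier in electronic energy above the separated molecules at ωB97M-V/def2-TZVP//B3LYP-D3(BJ)/def2-SVP in the gas phase in the series.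

Which other quantity changes from member to member along with the barrier? The reaction energy is the first to ask about. In rising order of the reaction energy in electronic energy between the separate, relaxed molecules of the two sides at ωB97M-V/def2-TZVP//B3LYP-D3(BJ)/def2-SVP in the gas phase: the methyl member, -77.6 kcal/mol, and the ethyl member, -77.5 kcal/mol, about the same; the vinyl member, -69.9 kcal/mol; the acetyl member, -60.9 kcal/mol. Does the reaction energy go along with the barrier in this series? Among the four members, in every pair that differs in both, the lower barrier in electronic energy above the separated molecules at ωB97M-V/def2-TZVP//B3LYP-D3(BJ)/def2-SVP in the gas phase goes with the lower reaction energy between the separate, relaxed molecules of the two sides.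

The geometry at the saddle point comes next. The bond orders are of Wiberg's kind, in the IAO basis and the charges are IAO charges, at B3LYP-D3(BJ)/def2-SVP. The transition state is early in all four members. At the ylide end that carries the varied group, in rising order of the length of C6-C3 at the transition state: the acetyl member, 2.53 Å, and the vinyl member, 2.54 Å, about the same; the ethyl member, 2.59 Å, and the methyl member, 2.59 Å, about the same. The methylene end gives a second set of distances: in rising order of the length of C7-C5 at the transition state: the acetyl member, 2.21 Å; the vinyl member, 2.28 Å; the ethyl member, 2.45 Å, and the methyl member, 2.45 Å, about the same. C7-C5 and C6-C3 are about equally far along at the transition state of the ethyl member, and C7-C5 and C6-C3 are about equally far along at the transition state of the methyl member. Does the C7-C5 distance at the transition state go along with the barrier? Among the four members, in every pair that differs in both, the lower barrier in electronic energy above the separated molecules at ωB97M-V/def2-TZVP//B3LYP-D3(BJ)/def2-SVP in the gas phase goes with the longer C7-C5 distance at the transition state.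

Charges on the reacting carbons come next. On the alkene side, in rising order of the charge on C3 at the transition state: the ethyl member, -0.20 e, and the methyl member, -0.20 e, and the vinyl member, -0.19 e, about the same; the acetyl member, -0.16 e. For the ylide carbon that bears the varied group, in rising order of the charge on C6 at the transition state: the acetyl member, -0.18 e; the ethyl member, -0.14 e, and the methyl member, -0.14 e, and the vinyl member, -0.12 e, about the same. In rising order of the charge on C7 at the transition state: the methyl member, -0.31 e, and the ethyl member, -0.30 e, about the same; the vinyl member, -0.25 e; the acetyl member, -0.19 e. Does the charge on C7 at the transition state go along with the barrier? Among the four members, in every pair that differs in both, the lower barrier in electronic energy above the separated molecules at ωB97M-V/def2-TZVP//B3LYP-D3(BJ)/def2-SVP in the gas phase goes with the more negative charge on C7 at the transition state.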